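Hydrogen is the sole substituent on the three-atom chain of `[CH:6]#[N+:3][NH-:8]`: C6 carries one hydrogen, N8 carries one hydrogen, and the central N3 carries none. As drawn, C6 is joined to N3 by a triple bond and N3 to N8 by a single bond, with a formal positive charge on N3 and a formal negative charge on N8. The partner `C[C:7](C)=[CH:1]C#N` is substituted unevenly across its double bond. C7 bears two methyl groups and no hydrogen, while C1 bears one hydrogen and the cyano group. The drawn product is `C[C:7]1(C)[NH:8][N:3]=[CH:6][C@H:1]1C#N`, which has a five-membered ring and carries no formal charges. Reading round this ring gives C7, N8, N3, C6, C1 and back to C7. The pairing of the ends is therefore fixed by the drawing: the terminal nitrogen N8 meets C7, the carbon with the two methyl groups, and the terminal carbon C6 meets C1, the carbon with the cyano group. C7 ends up bearing its two methyl groups, N8 and C1, and no hydrogen. C1 keeps its hydrogen and its cyano group and is drawn as a stereocentre. N8 and C6 each keep their hydrogen, so no hydrogen changes place in this step. Two new bonds are needed, C6-C1 and N8-C7, and the drawing puts both in the same step. At the saddle point the reacting atoms form a ring of five atoms. What the drawings leave open is the height of the barrier to that saddle point.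

Each number in a solvent rests on single points at the gas-phase geometries, in electronic energy at B3LYP-D3(BJ)/def2-SVP, and is set against the gas phase; the barrier is counted from the complex of the two partners; up to 0.5 kcal/mol counts as about the same. For this step the calculation finds a barrier of 14.4 kcal/mol in the gas phase. For acetonitrile, the conductor-like model lowers the barrier by 1.8 kcal/mol; SMD lowers it by 1.7 kcal/mol. For toluene, the conductor-like model lowers the barrier by 1.0 kcal/mol; SMD lowers it by 0.6 kcal/mol. Of the two solvents in the conductor-like model, acetonitrile gives the lower barrier, by 0.8 kcal/mol. Charges are IAO charges. The labelled atoms are C6, N3 and N8 of the three-atom chain and C1 and C7 of the drawn double bond; C6-C1 and N8-C7 form, C6-N3 drops to a double bond, and C1-C7 drops to a single bond. At the transition state the labelled atoms bear 0.30 e less charge, signs aside, than at the reactant end of the path. In every 100 steps computed alike whose labelled atoms bear over 0.10 e less charge, signs aside, at the transition state, acetonitrile in the conductor-like model lowers the barrier in 31, raises it in 31 and leaves it about the same in 38: this step belongs to the 31 with the lower barrier; in SMD acetonitrile lowers this step's barrier.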